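For the step `[CH:9]#[N+:5][NH-:7].CCC(=O)/[CH:2]=[CH:6]\C>>CCC(=O)[C@H:2]1[CH:9]=[N:5][NH:7][C@H:6]1C`, how high is the barrier, how long are the two forming bonds at the transition state, and how far has that transition state come?

The forecaster thought at once of a reactive and nucleophilic dipole with its carbon end at C9 and its nitrogen end at N7. The step drawn here, read from left to right, is a 1,3-dipolar cycloaddition of a nitrile imine to an alkene. Partner A is `[CH:9]#[N+:5][NH-:7]`, which bears N5, N7 and C9, and partner B is `C/[CH:6]=[CH:2]\C(=O)CC`, which bears C2 and C6. Two bonds form, C9-C2 and N7-C6, and a ring of five atoms closes. In the product C2-C6 drops to a single bond and C9-N5 drops to a double bond. C2 carries the carbonyl group and C6 carries the methyl group.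

The forecaster expected the carbon end to carry the larger share of the high-lying occupied orbital. It reasoned that C9-C2 should therefore be the shorter forming bond at the transition state. N7-C6 should trail because the nitrogen end would be less nucleophilic and the methyl group on C6 would stand in its path. The forecaster argued that a cis-disubstituted alkene and the pairing of C9 with C2 would raise the barrier somewhat, but that the reactive dipole would keep the step accessible. It expected the barrier above the complex to carry the cost of organizing two partners as well. Because the dipole would be reactive and the step strongly exergonic, the forecaster concluded that the transition state should sit early with long forming bonds.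

Now to what the calculation gives. The setting, unless another is named: free energy (low modes after Grimme, 1 atm), ωB97M-V/def2-TZVP//B3LYP-D3(BJ)/def2-SVP, the gas phase, with a barrier measured from the complex of the two partners. Level after level on the same structures (the saddle point and the minima on both sides, from B3LYP-D3(BJ)/def2-SVP), the barrier in free energy (low modes after Grimme, 1 atm) above the complex of the two partners in the gas phase reads 13.1 kcal/mol at B3LYP-D3(BJ)/def2-SVP, 13.7 kcal/mol at B3LYP/6-31G(d), 13.3 kcal/mol at B3LYP-D3(BJ)/def2-TZVP, 11.9 kcal/mol at PBE0-D3(BJ)/def2-SVP and 13.8 kcal/mol at ωB97M-V/def2-TZVP. The blind forecast of 23.0 kcal/mol for the barrier in free energy (low modes after Grimme, 1 atm) above the complex of the two partners at ωB97M-V/def2-TZVP//B3LYP-D3(BJ)/def2-SVP in the gas phase proved 9.2 kcal/mol too high. For the whole step the calculation has a reaction energy that comes to -52.4 kcal/mol in free energy (low modes after Grimme, 1 atm) between the minima at the two ends of the path at ωB97M-V/def2-TZVP//B3LYP-D3(BJ)/def2-SVP in the gas phase. The path runs in one stage, and along the path N7-C6 and C9-C2 change together.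

The lengths come next. The optimised saddle point has a C9-C2 distance of 2.39 Å at the transition state; the forecast of 2.25 Å for C9-C2 proved 0.14 Å too short, which counts as a hit. On the nitrogen side the structure has an N7-C6 distance of 2.27 Å. The forecast of 2.45 Å for N7-C6 proved 0.18 Å too long. The guess that C9-C2 would be the shorter forming bond did not hold. The product end of the path has a C9-C2 distance of 1.51 Å at the product end of the path and an N7-C6 distance of 1.48 Å.

Next comes the cost of deforming the partners. The electronic distortion energy of partner B at B3LYP-D3(BJ)/def2-SVP in the gas phase, 4.3 kcal/mol, is smaller than that of partner A, 11.6 kcal/mol. Against that cost stands an electronic interaction energy of -13.7 kcal/mol between the two distorted partners at the transition state at B3LYP-D3(BJ)/def2-SVP in the gas phase.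

The last question is how far the bonds and the charge have moved. The bond orders are of Wiberg's kind, in the IAO basis and the charges are IAO charges, at B3LYP-D3(BJ)/def2-SVP. Partner A has given up 0.07 e of charge at the transition state, and partner B has taken up 0.07 e of charge at the transition state. The two new bonds stand at a bond order of 0.23 for C9-C2 at the transition state and a bond order of 0.28 for N7-C6. The bonds inherited from the partners stand at a bond order of 2.16 for C9-N5, a bond order of 1.56 for C2-C6 and a bond order of 1.46 for N5-N7. C9-C2 has covered 23% of the way to its product bond order, and N7-C6 has covered 28% of the way to its product bond order. The two forming bonds have made 25% of their change in bond order on average. The blind forecast that the transition state would be early holds: the transition state is early.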